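I start with the isopropyl member as drawn: `C[c:9]1[n:8][n:6][cH:10][n:2][n:7]1.CC(C)[C:4](C)=[CH2:5]>>CC(C)[C@@:4]1(C)[C@H:10]2[N:6]=[N:8][C@:9](C)([N:7]=[N:2]2)[CH2:5]1`. I read the ring first. It has six atoms, two carbons and four nitrogens. C9 carries a methyl group. C10 carries a hydrogen. On the alkene, C5 is a bare methylene end. C4 carries a methyl group and the isopropyl group. The other member has `[CH2:5]=[C:4](C)C` as its alkene, with a second methyl group on C4 where the isopropyl group stood. That is the one change. It sits directly on C4, an atom that gains a bond. Two bonds form: C9-C5 and C10-C4. C5-C4 drops to a single bond.

The forecaster reasoned that an isopropyl group would donate slightly more into the double bond than a methyl group. That help should be small. A branched group beside a new bond to a quaternary center should cost energy as the two molecules approach. The forecaster judged that this cost would outweigh the electronic gain. The forecaster expected the methyl member to have the lower barrier. The forecaster guessed the size of the gap as well.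

Energies are given in electronic energy at ωB97M-V/def2-TZVP//B3LYP-D3(BJ)/def2-SVP in the gas phase, unless something else is named, and a barrier is counted from the separated molecules. The blind forecast that the methyl member would have the lower barrier holds: the barrier in electronic energy above the separated molecules at ωB97M-V/def2-TZVP//B3LYP-D3(BJ)/def2-SVP in the gas phase for the isopropyl member, 15.1 kcal/mol, is higher than that for the methyl member, 14.0 kcal/mol. As for the size of the gap, the blind forecast of 1.2 kcal/mol for the gap by which the methyl member would lie below the other, both barriers taken in electronic energy above the separated molecules at ωB97M-V/def2-TZVP//B3LYP-D3(BJ)/def2-SVP in the gas phase, came out 0.1 kcal/mol too large, which counts as a hit. For the barrier itself, the barrier in electronic energy above the separated molecules at ωB97M-V/def2-TZVP//B3LYP-D3(BJ)/def2-SVP in the gas phase of the isopropyl member lies 1.1 kcal/mol above that of the methyl member.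

Now the transition states, one member at a time. I commit to C10-C4 as the bond to ask about, with the changed group on its carbon. I set C9-C5 beside it, the bond that closes at the methylene end. C10-C4 at the transition state of the methyl member, 2.20 Å, is longer than C9-C5, 2.10 Å. Now the same two bonds with the isopropyl group on C4. C9-C5 at the transition state of the isopropyl member, 2.07 Å, is shorter than C10-C4, 2.21 Å.

I want the two members side by side, by distance and by progress. By bond order is meant the Wiberg bond order in the IAO basis, at B3LYP-D3(BJ)/def2-SVP. The two members are about the same in the C9-C5 distance, the C10-C4 distance, the mean share of their change in bond order that the two forming bonds have made and the synchronicity, all at the transition state.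

Now the end of the step. The two products are bicyclic adducts: `CC(C)[C@:4]1(C)[CH2:5][C@:9]2(C)[N:8]=[N:6][C@H:10]1[N:2]=[N:7]2` and `C[C:4]1(C)[CH2:5][C@:9]2(C)[N:7]=[N:2][C@H:10]1[N:6]=[N:8]2`. Each has C4 as a quaternary carbon, and each shows N7-N2 and N8-N6 as double bonds. The reaction energy in electronic energy between the separate, relaxed molecules of the two sides at ωB97M-V/def2-TZVP//B3LYP-D3(BJ)/def2-SVP in the gas phase for the methyl member, -24.7 kcal/mol, and that for the isopropyl member, -24.6 kcal/mol, are about the same.

One last look at the barriers, at the level of the geometries: the barrier in electronic energy above the separated molecules at B3LYP-D3(BJ)/def2-SVP in the gas phase for the methyl member, 9.8 kcal/mol, and that for the isopropyl member, 10.5 kcal/mol, are about the same.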